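Notes to self, one radical step. The forecaster saw the drawn structures and which bonds change, and it saw no number from the calculation. The reaction as drawn: `N#Cc1c(cc(OCc2ccsc2)cc1)O[CH:9][c:2]1ccco1.[CH2:8]=[CH:1]C#N>>O(c1ccc(c(c1)O[C@H:9]([c:2]1ccco1)[CH2:8][CH:1]C#N)C#N)Cc1cscc1`.

Reading the drawing: C9 carries the unpaired electron in the substrate and is bonded to an oxygen and to C2 of the furan ring. In the acrylonitrile, C8 is the terminal methylene carbon and C1 bears the cyano group. C9-C8 is the one bond that forms, C8-C1 becomes a single bond, and the product is drawn with its unpaired electron on C1.

In kind, the step is an attack of a carbon radical on an alkene that bears an acceptor group.

The forecaster reasoned that the spin at C9 spread into the furan ring through C2. It reasoned that the neighbouring oxygen would add further stabilisation. It expected a nucleophilic radical, so polar matching with the acrylonitrile should help. The forecaster argued that much of the stabilisation would be lost on forming the new bond. It judged that the step should release only a little energy. It concluded that this radical would add considerably more slowly than a simple alkyl radical.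

The forecaster pictured the acrylonitrile bound to the large ring surfaces of the substrate by stacking and dipole interactions. It reasoned that some of this binding would be lost at the transition state, which would raise the barrier. The estimate would then combine a part for the separated species with a further part for the lost binding.

For the geometry, a stabilised radical and a small energy release should give a transition state somewhat later than for reactive alkyl radicals. The forecaster concluded that the forming C9-C8 bond should be fairly short for a radical addition.

Now the numbers. Gas-phase electronic energy is meant, counted from the partners' complex. Behind both energies and geometries stands a neural network potential, OrbMol v2.

The computation gives a 10.7 kcal/mol barrier. The blind guess of 13.0 kcal/mol for the barrier was 2.3 kcal/mol too high. The barrier counts from a single conformer and arrangement of the partners, and a lower one may exist.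

Next comes a reaction energy of -13.4 kcal/mol, from the first minimum to the last.

On to the geometry, three pictures side by side. The alkene bond appears with C8-C1 measuring 1.33 Å in the path's first minimum, C8-C1 measuring 1.37 Å in the transition state and C8-C1 measuring 1.49 Å at the path's end. The link from the radical carbon to the furan ring appears with C9-C2 at 1.38 Å at the path's start, C9-C2 measuring 1.43 Å at the saddle point and C9-C2 measuring 1.48 Å at the product end of the path.

The new bond comes last in these notes, with C9-C8 measuring 1.54 Å at the end of the path and C9-C8 measuring 2.16 Å at the saddle. The forecast of 2.24 Å for C9-C8 lay 0.08 Å too long. The potential approximates ωB97M-V/def2-TZVPD.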